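`CC(C)C[N+:5]([BH3-:9])=[CH2:7]`

H9-C7 is the new bond and B9-H9 the bond that breaks, in this reaction: `CC(C)C[N+:5]([BH3-:9])=[CH2:7]>>CC(C)C[N:5]([BH2:9])[CH3:7]`. As drawn, from left to right, this step is a hydride shift from boron to carbon in the Lewis adduct of a borane and an imine. The step starts from the Lewis adduct of the borane and the imine, and the B-N bond stays; the saddle point and the path are computed here for that adduct alone, in the gas phase.

What does the reactant hold? N5 bears a formal positive charge; it stands double-bonded to C7, a methylene end, and single-bonded to B9 and to the methylene carbon of an isobutyl group. B9 bears a formal negative charge and carries three hydrogens, H9 among them.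

Where does H9 end up? H9 passes from B9 to C7: B9-H9 breaks and H9-C7 forms. C7-N5 drops to a single bond, and C7 becomes a methyl group on N5.

What does the product hold? N5 and B9 carry no formal charge as drawn, N5 has three single bonds, and B9 bears two hydrogens beside N5.

The structures are the gas-phase ones throughout, and a solvent model is laid on them in single-point calculations; every barrier here is an electronic energy at B3LYP-D3(BJ)/def2-SVP; the zero of every barrier is the reactant at its lowest located minimum. This step's barrier is 30.2 kcal/mol in the gas phase and 33.1 kcal/mol in a conductor-like polarizable continuum model of acetonitrile; that makes a shift of +2.9 kcal/mol. Taking the 108 counted steps of the class together, eight of ten shifts lie from +1.9 kcal/mol to +3.3 kcal/mol, around a median of +2.7 kcal/mol; this step, itself counted, lies within that span. With a further step of the class in view, its barrier in the gas phase plus 2.7 kcal/mol stands for the one in the conductor-like model of acetonitrile, plus or minus 0.8 kcal/mol, the farthest that the span runs from its median; the margin tells how well the one medium's barrier can stand in for the other's, nothing on the continuum model's accuracy. Taking this step as the case, 30.2 kcal/mol plus 2.7 kcal/mol is 32.9 kcal/mol, and the calculation in the conductor-like model of acetonitrile has 33.1 kcal/mol; the gap, 0.2 kcal/mol, lies inside the margin; without the 2.7 kcal/mol of the rule the gap is 2.9 kcal/mol.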